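The reaction as drawn is `C/[N:7]=[C:8](\C1CC1)[N-:5][N+:3]#[C:9]c1ccc(Cl)cc1>>C[n:7]1[c:8](C2CC2)[n:5][n:3][c:9]1-c1ccc(Cl)cc1`. The step drawn here, read from left to right, is a ring closure of an N-imidoyl nitrile imine to a 4H-1,2,4-triazole. In the reactant, C9 carries a phenyl ring with a chlorine atom para to the point of attachment, and a triple bond joins C9 to N3. N3 bears the formal positive charge and is singly bonded to N5, which bears the formal negative charge. N5 is singly bonded to C8, and C8 carries a cyclopropyl group. A double bond joins C8 to N7, and N7 carries a methyl group. These atoms make up an open chain of five atoms, with the carbon C9 at one end and the nitrogen N7 at the other. No atom enters or leaves in the step, so reactant and product are isomers. The one bond that forms is C9-N7, which joins the two ends of the chain and closes a five-membered ring. With the product written in localised bonds, C8-N7 drops to a single bond, N5-C8 rises to a double bond, and C9-N3 drops to a double bond. The formal charges on N3 and N5 are absent from the neutral product. In its ring, N7 bears the methyl group and is bonded to both C8 and C9, C8 bears the cyclopropyl group, and C9 bears the chlorinated phenyl ring. The two barriers told here count from the reactant at its lowest located minimum; in this class one molecule passes through the saddle point; all at B3LYP-D3(BJ)/def2-SVP, geometries and harmonic frequencies too, as an ideal gas at 298.15 K and 1 atm. To the electronic barrier are added the changes in zero-point energy and thermal enthalpy and the entropy term, which is minus the temperature times the change in entropy. This step's barrier is 4.3 kcal/mol in electronic energy and 4.9 kcal/mol in free energy: a correction of +0.6 kcal/mol. +1.5 kcal/mol is the entropy term by itself: translation and nearly all rotation of the single molecule carry through to the saddle point unchanged. The corrections of 65 counted steps of the class have a median of +0.6 kcal/mol; four fifths lie from 0.0 kcal/mol to +1.2 kcal/mol; the step told here lies inside that range. On a further step of the class add 0.6 kcal/mol to the electronic barrier and keep a margin of 0.6 kcal/mol: that held in at least four of five counted steps. Here: 4.9 kcal/mol by the sum, 4.9 kcal/mol by the calculation: 0.0 kcal/mol apart, inside the margin.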